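`COC(=O)C[N:4]=[N+:2]=[N-:1].COC(=O)O[CH:3]=[CH2:6]`

The azide carries its substituent on N4: a methylene group that links N4 to a methyl ester group. N2 stands in the middle of the three nitrogen atoms with the formal positive charge, and the terminal atom N1 has the formal negative charge. The alkene has two different ends. C3 bears one hydrogen and the oxygen of a methyl carbonate group, and C6 is a methylene end. The reaction as drawn is `COC(=O)C[N:4]=[N+:2]=[N-:1].COC(=O)O[CH:3]=[CH2:6]>>COC(=O)C[N:4]1[N:2]=[N:1][CH2:6][C@H:3]1OC(=O)OC`. The step drawn here, read from left to right, is a 1,3-dipolar cycloaddition of an azide to an alkene.

Read from the structures, the two ends of the azide meet the two ends of the alkene: N4 goes to C3, the carbon that bears the oxygen, and N1 goes to C6, the methylene end. Two bonds form, N4-C3 and N1-C6. N4-N2 drops to a single bond, and C3-C6 drops to a single bond in the same step. The product contains a five-membered ring of N4, N2, N1, C6 and C3, with the ester-bearing methylene group on N4 and the carbonate oxygen on C3. As drawn, the ring has a double bond between N2 and N1, and the formal charges of the azide are gone.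

The drawing gives the connections of the step and leaves its energies open. The saddle point and the minima on both sides were optimised at B3LYP-D3(BJ)/def2-SVP, and every other level named here is a single point on those geometries. How high is the barrier at each level? How far does the number differ from one level to another? What becomes of the reaction energy? Unless something else is named, barriers are counted from the separated molecules and given in electronic energy, in the gas phase, at B3LYP-D3(BJ)/def2-SVP.

The shifts come first, on those geometries, each counted from the level of the optimisation. One level differs from it by the dispersion term alone. At B3LYP-D3(BJ)/def2-SVP, in electronic energy, the D3(BJ) dispersion term lowers the barrier, counted from the separated molecules, by 10.5 kcal/mol. The next level keeps that dispersion term and exchanges the basis set. Going from B3LYP-D3(BJ)/def2-SVP to B3LYP-D3(BJ)/6-31G(d)//B3LYP-D3(BJ)/def2-SVP, in electronic energy in the gas phase, lowers the barrier, counted from the separated molecules, by 1.1 kcal/mol. What does a change of functional bring, with that same basis set kept? Going from B3LYP-D3(BJ)/def2-SVP to M06-2X/6-31G(d)//B3LYP-D3(BJ)/def2-SVP, in electronic energy in the gas phase, raises the barrier, counted from the separated molecules, by 3.8 kcal/mol. The last level in the series keeps the new functional and exchanges the basis set once again. Going from B3LYP-D3(BJ)/def2-SVP to M06-2X/def2-TZVP//B3LYP-D3(BJ)/def2-SVP, in electronic energy in the gas phase, raises the barrier, counted from the separated molecules, by 10.7 kcal/mol.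

With the shifts in hand, the barriers themselves follow in the same order of levels. On the geometries optimised at B3LYP-D3(BJ)/def2-SVP, the saddle point's and those of the minima on both sides, the barrier in electronic energy above the separated molecules in the gas phase comes to 7.5 kcal/mol at B3LYP-D3(BJ)/def2-SVP, 18.0 kcal/mol at B3LYP/def2-SVP, 6.4 kcal/mol at B3LYP-D3(BJ)/6-31G(d), 11.3 kcal/mol at M06-2X/6-31G(d) and 18.2 kcal/mol at M06-2X/def2-TZVP.

Now the reaction energies, which set the azide and the alkene against the ring, again in the same order of levels. The step comes with a -35.5 kcal/mol reaction energy in electronic energy between the separate, relaxed molecules of the two sides at B3LYP-D3(BJ)/def2-SVP in the gas phase. Next comes a -25.9 kcal/mol reaction energy in electronic energy between the separate, relaxed molecules of the two sides at B3LYP/def2-SVP//B3LYP-D3(BJ)/def2-SVP in the gas phase. The series continues with a -37.4 kcal/mol reaction energy in electronic energy between the separate, relaxed molecules of the two sides at B3LYP-D3(BJ)/6-31G(d)//B3LYP-D3(BJ)/def2-SVP in the gas phase and a -42.7 kcal/mol reaction energy in electronic energy between the separate, relaxed molecules of the two sides at M06-2X/6-31G(d)//B3LYP-D3(BJ)/def2-SVP in the gas phase. It ends with a -33.5 kcal/mol reaction energy in electronic energy between the separate, relaxed molecules of the two sides at M06-2X/def2-TZVP//B3LYP-D3(BJ)/def2-SVP in the gas phase.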